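`COC(=O)[C:3]1=[C:2](F)[N:4](C)[C:10](=[O:9])[C:8]1=[O:5]`

A fluorine atom on C2, a methyl group on N4 and a methyl ester group on C3 are the substituents that sit on the reacting atoms of `COC(=O)[C:3]1=[C:2](F)[N:4](C)[C:10](=[O:9])[C:8]1=[O:5]>>COC(=O)[C:3](/[C:2](F)=[N:4]/C)=[C:8]=[O:5].[C-:10]#[O+:9]`. The step drawn here, read from left to right, is a loss of carbon monoxide from a pyrrole-2,3-dione to an imidoylketene. The reactant is built on a five-membered ring of the atoms C3, C2, N4, C10 and C8, taken in that order around the ring. Two neighbouring ring carbons carry carbonyl oxygens: C10 bears O9 and is bonded to N4, and C8 bears O5 and is bonded to C3. The ring's one carbon-carbon double bond is C3-C2, which joins the carbon bearing the ester group to the carbon bearing fluorine. N4 is bonded to C2, to C10 and to its methyl group, and both of its ring bonds are drawn as single bonds. C10 stands between N4 and C8 and bears nothing beyond O9.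

Two bonds break, N4-C10 and C10-C8. These are the two ring bonds at C10, and their breaking opens the ring and releases C10 and O9 as carbon monoxide, drawn with a triple bond between the two atoms. In the remaining fragment, N4-C2 rises to a double bond, C3-C2 drops to a single bond and C8-C3 rises to a double bond. The new open chain has a ketene unit, with C8 doubly bonded to C3 and to O5, and a carbon-nitrogen double bond that carries fluorine at C2 and the methyl group at N4.

On geometries from B3LYP-D3(BJ)/def2-SVP throughout: electronic energies in the gas phase, with barriers from the reactant at its lowest located minimum. This step's barrier is 38.6 kcal/mol at B3LYP-D3(BJ)/def2-SVP and 34.0 kcal/mol at B3LYP-D3(BJ)/def2-TZVP: it moves by -4.6 kcal/mol. The 125 steps of its class computed alike show -5.1 kcal/mol in the median for that change, eight of ten between -5.6 kcal/mol and -4.6 kcal/mol: this step lies at the upper edge of that span. The barrier at B3LYP-D3(BJ)/def2-SVP with the class's median added came within 0.5 kcal/mol of the barrier at B3LYP-D3(BJ)/def2-TZVP in eight of ten or more of these steps: allow for as much on a next step of the class. For this step the sum is 33.5 kcal/mol and the barrier at B3LYP-D3(BJ)/def2-TZVP 34.0 kcal/mol: 0.5 kcal/mol apart, within the allowance; without the median added the miss is 4.6 kcal/mol; this step is one of the 125 steps counted.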